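Here is your step for today, so look at it closely: `C1CC2(CC[N:9](C(C(C)C)C(C)C)CC2)C(N1Cc1ccc(Cl)cc1)=O.[CH2:5](C(NC)=O)[Cl:1]>>CNC(=O)[CH2:5][N@+:9]1(C(C(C)C)C(C)C)CC[C@]2(CCN(Cc3ccc(Cl)cc3)C2=O)CC1.[Cl-:1]`

On seeing it, the forecaster thought of the neutral ring nitrogen N9 coming in behind C5 and pushing chloride out. In kind, the step is a displacement of halide from an alkyl halide by a tertiary amine. Now read the drawing for yourself. In the substrate N9 sits in a six-membered ring and bears three carbon substituents. In the product it bears four and carries a formal positive charge. N9-C5 forms and C5-Cl1 breaks.

What should such a step cost? The forecaster argued that separating the two charges would be costly and that only their mutual attraction would offset it. What could bring that cost down? The forecaster reasoned that the amide carbonyl next to C5 would help and that the amide hydrogen might lean toward the departing chloride. It thought a tertiary amine a better donor than a primary one. What should push the other way? The forecaster reasoned that the branched substituent with two isopropyl arms on N9 would make the new quaternary centre more expensive. It concluded that the same group should keep N9 from approaching closely. You would then expect N9-C5 to be fairly developed but lengthened at the transition state. The forecaster also expected C5-Cl1 to be stretched well beyond its normal length, with chloride extensively departed.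

Time to open the calculation. Both energies and geometries were computed with a neural network potential, OrbMol v2. Barriers start from the two partners' complex, as gas-phase electronic energy, where nothing else is named.

How high is the step? The computation gives a barrier of 30.5 kcal/mol. The blind forecast of 27.0 kcal/mol for the barrier lay 3.5 kcal/mol too low. One starting conformer lies behind the barrier.

What does the saddle point look like? Take the angle of attack first: the computed structure has N9-C5-Cl1 at 168° at the saddle point. The charges and the Wiberg bond orders were computed with GFN2-xTB. How far have the two bonds changed in that structure? You find N9-C5 with a bond order of 0.35 at the transition state and C5-Cl1 with a bond order of 0.49.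

Now the distances, one bond at a time. What about the forming bond? The product shows N9-C5 measuring 1.51 Å at the path's product end, and the saddle point has an N9-C5 distance of 2.09 Å at the transition state. The forecast of 2.05 Å for N9-C5 came out 0.04 Å too short.

And the breaking bond? The reactant shows C5-Cl1 measuring 1.79 Å at the path's start, and the saddle point has a C5-Cl1 distance of 2.32 Å at the saddle point. The forecast of 2.38 Å for C5-Cl1 came out 0.06 Å too long. The potential stands in for ωB97M-V in def2-TZVPD.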